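`CCC/[N:6]=[C:1](\C)[CH:3]=[C:9](C)[CH3:8]>>CCC[NH:6]/[C:1](C)=[CH:3]\[C:9](C)=[CH2:8]`

`C[C:9]([CH3:8])=[CH:3]/[C:1](C)=[N:6]/C(F)(F)F>>C[C:9](=[CH2:8])/[CH:3]=[C:1](/C)[NH:6]C(F)(F)F`

As drawn, from left to right, either reaction is a [1,5] sigmatropic shift of hydrogen from a methyl group, cis to the imine carbon and facing the lone pair of nitrogen, to the nitrogen of a 1-azadiene, giving a dienamine.

The single change between the propyl member and the trifluoromethyl member is the group on N6: a three-carbon propyl chain in the one, a carbon bearing three fluorines in the other. Every other atom of the two molecules is alike. Each starting molecule has an open chain of five atoms, N6, C1, C3, C9 and C8. C1 and C9 each carry a methyl group, and C8 is a further methyl carbon on C9. The double bonds are drawn at C1-N6 and C9-C3. The hydrogen H8 starts on C8 and ends on N6: H8-C8 breaks and H8-N6 forms. In the same step, C1-N6 drops to a single bond, C3-C1 rises to a double bond, C9-C3 drops to a single bond, and C8-C9 rises to a double bond. The changed group is bonded directly to N6, the atom that takes up H8, and it stands at the opposite end of the chain from C8, the atom that gives H8 up. Each product is a dienamine: N6 carries the changed group, the former H8 and C1, and C8 has become a methylene end.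

The energies in both media rest on the geometries optimised in the gas phase; gaps of 1.0 kcal/mol or less are left uncalled; either member's barrier starts from the reactant at its lowest located minimum; every barrier below is an electronic energy at B3LYP-D3(BJ)/def2-SVP.

For the propyl member the barrier in the gas phase is 23.6 kcal/mol, for the trifluoromethyl member it is 24.5 kcal/mol; at 0.9 kcal/mol apart the two are too close to call.

The propyl member's barrier stands at 23.7 kcal/mol and the trifluoromethyl member's at 25.0 kcal/mol in a conductor-like polarizable continuum model of toluene; the gap is 1.3 kcal/mol, and the lower barrier is the propyl member's.

From the gas phase to the conductor-like model of toluene the propyl member's barrier moves by +0.1 kcal/mol and the trifluoromethyl member's by +0.5 kcal/mol; the trifluoromethyl member's barrier less the propyl member's makes a gap of +0.9 kcal/mol before the change and of +1.3 kcal/mol after, a move of 0.4 kcal/mol.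

Over 188 counted pairs, made of 146 reactions of this class, by size, the median move is 0.2 kcal/mol for a barrier and 0.2 kcal/mol for a gap, and eight gaps of ten move by 0.5 kcal/mol or less; 106 of the pairs have a gap that is called in the gas phase: in the conductor-like model of toluene the order is kept in 100 of these, turned round in none and too close to call in 6; this pair is one of those counted.

When a further pair of the class is taken up, the gap in the gas phase carries over to the conductor-like model of toluene as it is, within 0.5 kcal/mol in eight cases of ten; the barriers themselves move no further in this class: 0.2 kcal/mol in the median against 0.2 kcal/mol; none of these numbers says how accurate the continuum model is.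

For this pair the gap's move is 0.4 kcal/mol: within the 0.5 kcal/mol that covers eight cases of ten; the order of the two is too close to call in the gas phase and called in the conductor-like model of toluene, with the propyl member the lower.

How often such an estimate holds was counted on some computed cases of the class; for further cases it may hold less often.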